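The ring in which the bonds change at this saddle point holds six reacting atoms, and the reaction as drawn names them: `CC[c:8]1o[cH:1][cH:4][cH:5]1.FC(F)C[CH:6]=[O:2]>>CC[C@:8]12O[C@H:1]([CH:4]=[CH:5]1)[C@@H:6](CC(F)F)[O:2]2`. Going round, the ring runs C1, C4, C5, C8, O2, C6.

The left side holds a five-membered ring with one oxygen, and an aldehyde. C8 carries the ethyl group, C1 carries a hydrogen, and the ring oxygen joins these two carbons. C6 is the aldehyde carbon, O2 is its oxygen, and a difluoroethyl group stands on C6. Two bonds form, C1-C6 and C8-O2. The aldehyde carbon thus joins the ring carbon that bears hydrogen, and the aldehyde oxygen joins the ring carbon that bears the ethyl group. C4-C5 rises to a double bond, while C1-C4 and C5-C8 each drop to a single bond, and C6-O2 drops to a single bond. The ring oxygen takes part in neither new bond and stays bonded to C1 and C8 on both sides. In the product, C8 is bonded to both the ring oxygen and O2.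

The step drawn here, read from left to right, is a hetero-Diels-Alder reaction of a diene with a heterodienophile.

The saddle point of this step is the exo one. It was located at B3LYP-D3(BJ)/def2-SVP, and the minima on both sides were optimised there as well. Every other level discussed here is a single point on those structures. How high does the saddle point stand above the two starting molecules, and where does the product side lie relative to them? How far do these numbers differ from level to level?

Unless the sentence names something else, read every energy as electronic energy at B3LYP-D3(BJ)/def2-SVP in the gas phase and every barrier as measured from the separated molecules.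

The level of the geometry itself gives a barrier of 18.0 kcal/mol at B3LYP-D3(BJ)/def2-SVP in the gas phase, in electronic energy, above the separated molecules. For the two sides of the step, the calculation arrives at a reaction energy of 0.4 kcal/mol at B3LYP-D3(BJ)/def2-SVP in the gas phase, in electronic energy, between the separate, relaxed molecules of the two sides.

Next comes PBE0-D3(BJ)/def2-SVP, whose name carries the basis set of the geometry's level and another functional. What becomes of the two numbers there? This single point yields a barrier of 14.6 kcal/mol at PBE0-D3(BJ)/def2-SVP//B3LYP-D3(BJ)/def2-SVP in the gas phase, in electronic energy, above the separated molecules. For the two sides it yields a reaction energy of -7.2 kcal/mol at PBE0-D3(BJ)/def2-SVP//B3LYP-D3(BJ)/def2-SVP in the gas phase, in electronic energy, between the separate, relaxed molecules of the two sides. From B3LYP-D3(BJ)/def2-SVP to PBE0-D3(BJ)/def2-SVP//B3LYP-D3(BJ)/def2-SVP the barrier, counted from the separated molecules, falls by 3.4 kcal/mol; both barriers are in electronic energy in the gas phase.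

The name M06-2X/def2-TZVP carries another functional and another basis set. What do the same structures give there? The saddle point now stands at a barrier of 20.9 kcal/mol at M06-2X/def2-TZVP//B3LYP-D3(BJ)/def2-SVP in the gas phase, in electronic energy, above the separated molecules. The two sides of the step come out with a reaction energy of -2.0 kcal/mol at M06-2X/def2-TZVP//B3LYP-D3(BJ)/def2-SVP in the gas phase, in electronic energy, between the separate, relaxed molecules of the two sides. From B3LYP-D3(BJ)/def2-SVP to M06-2X/def2-TZVP//B3LYP-D3(BJ)/def2-SVP the barrier, counted from the separated molecules, rises by 2.9 kcal/mol; both barriers are in electronic energy in the gas phase.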